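The larger molecule carries an enamine unit, a vinylidene carbon bearing an amino group, joined through a methyl-bearing methine carbon to an acetyl group; its partner is water. The labelled reaction is `C=[C:6](N)[CH:5](C)[C:7](C)=[O:4].[OH2:3]>>C=[C:6](N)[C:7](C)([OH:4])[CH:5](C)[OH:3]`. In the drawing C7-C6, C5-O3 and O4-H3 form, while C5-C6 and O3-H3 break.

For the ketone and the water molecule, where the path begins, the two partners lie side by side in one complex.

Atom by atom, the IAO charge, at B3LYP-D3(BJ)/def2-SVP, in e at the reactant end of the path, then at the transition state, then at the product end: C6 0.13, 0.14, 0.12; C5 -0.14, 0.10, 0.10; O3 -0.69, -0.68, -0.54; H3 0.34, 0.33, 0.34; O4 -0.44, -0.69, -0.55; C7 0.41, 0.26, 0.23.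

O4 is the carbonyl oxygen of the acetyl group and ends as the hydroxyl oxygen of a tertiary alcohol. In the calculation, O4 is more negative at the transition state than at either end of the path: by 0.25 e than at the reactant end, by 0.14 e than at the product end.

C5 is the methine carbon between the enamine carbon and the carbonyl carbon; it bears a methyl group and ends as the carbon of a secondary alcohol. Among the six reacting atoms, the largest shift toward positive charge among the named atoms on the way to the transition state is C5's: 0.24 e.

Between the water molecule and the amino ketone, neither partner's net charge reaches 0.05 e at the transition state.

The Wiberg bond orders (IAO basis, at B3LYP-D3(BJ)/def2-SVP) of the bonds that change, again at the reactant end of the path, the transition state and the product end: C7-C6 0.02, 0.76, 0.96; C5-O3 0.00, 0.16, 0.94; O4-H3 0.02, 0.17, 0.82; C5-C6 0.97, 0.22, 0.01; O3-H3 0.85, 0.71, 0.04; C7-O4 1.80, 1.17, 0.95.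

C7-C6 joins the carbonyl carbon to the amino-bearing alkene carbon, and C5-O3 joins the methine carbon to the water oxygen. Within the ring of six reacting atoms, at the transition state C7-C6, which forms, has gone through 79% of its change in bond order, the most among the bonds that form or break, and C5-O3, which forms, through 16%, the least.

Added up over the changing bonds that end at one atom, the Wiberg orders at the reactant end of the path, at the transition state and at the product end come to: O4 (O4-H3 and C7-O4): 1.82, 1.34, 1.77, lowest at the transition state; C5 (C5-O3 and C5-C6): 0.97, 0.38, 0.95, lowest at the transition state.

Where a labelled atom with two or more changing bonds is more negative at the transition state than at either end of the path, the sum of these bonds' orders is lowest at the transition state, by 0.10 or more against both ends, in 95 of every 100 such atoms in the steps computed for this set as this one was, neither lowest nor highest by that much in 5, and highest in 0; O4 belongs to the 95 with the lowest sum at the transition state.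

For the passage of the enamine group from the methine carbon to the carbonyl carbon with water adding across, the computed path has a barrier of 60.9 kcal/mol in electronic energy above the separated molecules at ωB97M-V/def2-TZVP//B3LYP-D3(BJ)/def2-SVP in the gas phase.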